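For the step drawn below, what is the barrier, and what is the distance between the two reacting carbons at the transition state?

The forecaster saw only the structures, the bonds that change, the level and the medium, and it saw no number of the calculation. The step is `[cH:1]1[cH:7][c:2](cc(c1C)C)NC1C(=O)c2c(n3[C@@H]4[C@@H]([C@H](O)CO4)OCc3n2)C(=O)C=1.F[C:8](F)F>>C1(C(c2nc3CO[C@@H]4[C@H](O)CO[C@@H]4n3c2C(=O)C=1)=O)N[C:2]1[C@H:7]([CH:1]C(C)=C(C)C=1)[C:8](F)(F)F`. What happens here is an addition of a small carbon radical to a carbon of a six-membered aromatic ring.

The substrate carries two methyl groups on neighbouring carbons of its six-membered ring. C7 bears a hydrogen and lies between C1 and C2, and C2 bears the nitrogen. In the product C7 is bonded to C1, C2, C8 and hydrogen, and C1 is drawn as a radical centre. C7-C8 forms, while C1-C7 and C7-C2 each drop to a single bond.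

The forecaster thought the trifluoromethyl radical electron-poor and expected it to favour electron-rich ring positions. The forecaster reasoned that the nitrogen on C2 should activate C7; it expected the quinone-like part of the molecule to weaken this donation. The forecaster argued that the strong new carbon-carbon bond should make the step clearly exothermic. It reasoned that such a step of a reactive radical should have an early transition state. The forecaster reasoned from the barrier of plain benzene and expected charge transfer and dispersion attraction to this large substrate to bring the value down. The forecaster concluded that the barrier should stay positive and that the forming bond should be long at the saddle point.

Now the ring bonds at C7. The reactant ring has a C1-C7 length of 1.39 Å at the path's start and a C7-C2 distance of 1.39 Å at the reactant end. The transition state has a C1-C7 length of 1.41 Å in the transition state and a C7-C2 distance of 1.41 Å in the transition structure. The product has C1-C7 of length 1.50 Å at the product end of the path and a C7-C2 distance of 1.50 Å at the path's product end.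

Energies come next. The measure is gas-phase electronic energy, from the separated molecules. The source of both energies and geometries is the neural network potential OrbMol v2.

The overall balance of the step is a reaction energy that comes to -25.2 kcal/mol between the separated, relaxed molecules of both sides. The step has a barrier that comes to 2.2 kcal/mol, and the blind guess of 2.0 kcal/mol for the barrier ended up 0.2 kcal/mol too low. The path started from a single initial conformer.

The remaining question is the new bond. The product has a C7-C8 length of 1.54 Å at the product end. The transition state has C7-C8 at 2.22 Å at the saddle point. The forecast of 2.35 Å for C7-C8 came out 0.13 Å too long. The potential approximates ωB97M-V with def2-TZVPD. A fit to DFT on like steps raised the energy of the separated reactants by four tenths of a kcal/mol.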